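How do two hydrogens get from `[BH3-][NH3+]` onto the carbonyl group of `COC(=O)OCC=O`, and what does the trip cost?

Let us start at the reactant end of the path and simply read the two molecules as drawn. With labels on the atoms that take part, the amine borane is `[BH3-:1][NH3+:9]` and its partner is `COC(=O)OC[CH:7]=[O:8]`. In the amine borane, B1 is joined to N9. B1 carries three hydrogens, one of them H1, and a formal negative charge. N9 carries three hydrogens, one of them H9, and a formal positive charge. In the partner, C7 is doubly bonded to O8 and carries one hydrogen of its own. On its other side C7 is joined to a methylene group, and through that group's oxygen the chain runs on to a carbonate group with a methyl group at its far end. None of the atoms of that carbonate group bears a label.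

As drawn, from left to right, this step is a transfer of two hydrogens from an amine borane to a carbonyl group.

Now compare the two ends. On the product side stand `[BH2:1][NH2:9]` and `COC(=O)OC[CH2:7][OH:8]`. Boron and nitrogen have each given up one hydrogen and have lost their formal charges. The former carbonyl carbon now carries two hydrogens, and the oxygen carries one. Reading the labels, H1 has to travel from B1 to C7, and H9 from N9 to O8. Two bonds form, H1-C7 and H9-O8. Two bonds break, H9-N9 and B1-H1. And C7-O8 drops to a single bond.

That much the drawings tell us, and several questions remain open. How many stages does the path have? Where along it does the transition state lie, and how high is it? And at the transition state, which of the four bonds have come furthest?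

Two conventions will help us read the numbers. Barriers are counted from the complex of the two partners; unless something else is named they are given in electronic energy, in the gas phase, at B3LYP-D3(BJ)/def2-SVP. The bond orders are of Wiberg's kind, in the IAO basis and the charges are IAO charges.

The atoms to watch are H9, with its distances to N9 and O8, and H1, with its distances to B1 and C7. At 23% of the stretch of the path in which the bonds change the electronic energy at B3LYP-D3(BJ)/def2-SVP in the gas phase is 6.2 kcal/mol above the complex of the two partners, with H9-O8 at 1.70 Å (bond order 0.10), H1-C7 at 1.77 Å (0.14), H9-N9 at 1.04 Å (0.80), B1-H1 at 1.24 Å (0.80).

Next, look at the top of the path, where the position comes in two parts. The transition state comes at 48% of the stretch of the path in which the bonds change, and judged by how far the bond changes have come, the transition state is central.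

How high is that top? Here the calculation finds a 10.4 kcal/mol barrier in electronic energy above the complex of the two partners at B3LYP-D3(BJ)/def2-SVP in the gas phase. Beside it stands a 14.0 kcal/mol barrier in electronic energy above the complex of the two partners at ωB97M-V/def2-TZVP//B3LYP-D3(BJ)/def2-SVP in the gas phase.

Now take the bonds at that same saddle point, starting with the two that share H1. At the transition state, B1-H1 and H1-C7 are about equally far along. Then compare H1-C7 with the two bonds at H9. At the transition state, H1-C7 is further along than H9-N9, and at the transition state, H9-O8 is less advanced than H1-C7.

And the number of stages? Along the path the bonds change in one stage.

Past the saddle point, the same four bonds are the ones to read once more, with the two hydrogens and their four neighbours in view. At 96% of the stretch of the path in which the bonds change the electronic energy at B3LYP-D3(BJ)/def2-SVP in the gas phase is 11.3 kcal/mol below the complex of the two partners, with H9-O8 at 0.98 Å (bond order 0.79), H1-C7 at 1.11 Å (0.88), H9-N9 at 1.83 Å (0.08), B1-H1 at 1.95 Å (0.06). At 96% of that stretch the path is not yet at its end: the energy there lies 8.9 kcal/mol above the minimum at the product end of the path. The step has a reaction energy in electronic energy between the minima at the two ends of the path at B3LYP-D3(BJ)/def2-SVP in the gas phase that comes to -20.2 kcal/mol.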